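`FC(F)(F)[C:2]#[N+:3][S-:9].COC[C:8]#[N:1]>>COC[c:8]1[s:9][n:3][c:2](C(F)(F)F)[n:1]1`

`C[C:2]#[N+:3][S-:9].COC[C:8]#[N:1]>>COC[c:8]1[s:9][n:3][c:2](C)[n:1]1`

The two reactions shown share their class: either one, taken from left to right as drawn, is a 1,3-dipolar cycloaddition of a nitrile sulfide to a cyano group.

One group separates the two drawings: on C2 the trifluoromethyl member carries a trifluoromethyl group and the methyl member a methyl group. Every other atom is common to both. Left-hand side, in each member: two molecules. One is the nitrile sulfide, with C2 triple-bonded to N3 and N3 bonded to S9, a formal plus charge on N3 and a formal minus charge on S9; this is the molecule holding the changed group. The other is methoxyacetonitrile, the same in both members, whose cyano group is C8 triple-bonded to N1. Right-hand side, in each member: one molecule, a five-membered ring running S9, N3, C2, N1, C8 and back to S9, with the formal charges gone. Two bonds form, alike in both members: C2-N1 and S9-C8. No bond breaks outright, but the two triple bonds are gone: C2-N3 and N1-C8 are ring bonds on the right. The changed group sits on C2 on both sides, directly on an atom whose bonds change: C2 is one end of the new C2-N1 bond and one end of C2-N3.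

One definition serves both members: right-hand side less left-hand side, taken between the separate, relaxed molecules of the two sides; two reaction energies within 1.0 kcal/mol of each other are too close to call; otherwise the more negative one is named as the lower; only the level changes; the reaction energies stay electronic and in the gas phase; the same structures, those optimised at B3LYP-D3(BJ)/def2-SVP, are used at both levels.

Taken at B3LYP-D3(BJ)/def2-SVP, the reaction energy is -61.5 kcal/mol in the trifluoromethyl member's case and -53.5 kcal/mol in the methyl member's; the two differ by 8.0 kcal/mol, with the trifluoromethyl member the lower.

For the reaction energy at ωB97M-V/def2-TZVP the calculation returns -68.7 kcal/mol for the trifluoromethyl member and -57.8 kcal/mol for the methyl member: a difference of 10.9 kcal/mol, and the trifluoromethyl member lies lower.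

The difference, the methyl member's reaction energy less the trifluoromethyl member's, is itself a reaction energy: that of a formal exchange, the methyl member's reaction run forwards and the trifluoromethyl member's run backwards.

On going from B3LYP-D3(BJ)/def2-SVP to ωB97M-V/def2-TZVP the reaction energy of the trifluoromethyl member shifts by -7.2 kcal/mol, the one of the methyl member by -4.3 kcal/mol; that takes the difference from +8.0 kcal/mol to +10.9 kcal/mol: a change of 2.9 kcal/mol.

Within the class (40 counted pairs from 30 reactions), this change of level shifts a reaction energy by 4.3 kcal/mol and the difference within a pair by 0.4 kcal/mol, median sizes; in eight pairs out of ten the difference changes by at most 2.1 kcal/mol; of 32 pairs with a lower member at B3LYP-D3(BJ)/def2-SVP, that member is still the lower at ωB97M-V/def2-TZVP in 31, the other one in none, and the call is too close in 1; this pair was itself counted for the class.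

Given a further pair from this class, the difference at ωB97M-V/def2-TZVP can be put equal to the one at B3LYP-D3(BJ)/def2-SVP, a rule that is off by 2.1 kcal/mol or less eight times out of ten; the lower member stays the lower in 31 of 32 pairs that can be ranked; single reaction energies are shifted at least twice as much, 4.3 kcal/mol against 0.4 kcal/mol in the median; what is measured is the change of level, not the error of either level.

Held against that rule, this pair's difference changes by 2.9 kcal/mol, outside the rule's 2.1 kcal/mol; the ranking is the same both times: the trifluoromethyl member lies lower at B3LYP-D3(BJ)/def2-SVP and at ωB97M-V/def2-TZVP.

How often such an estimate holds was counted on some computed cases of the class; for further cases it may hold less often.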